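Start with what stands on the reacting atoms. In `CC(=O)[N-:6]/[N+:1](C)=[N:3]/C` three nitrogens form a chain. N6 at one end bears the formal negative charge and an acetyl group, N1 in the middle bears the formal positive charge and a methyl group, and N3 at the other end, joined to N1 by a double bond, bears a methyl group. In `CC[C:8]#[CH:7]` the triple bond joins C7, which carries a hydrogen, to C8, which carries an ethyl group.

Which end of the chain meets which carbon? Two pairings exist. Path 1 is `CC(=O)[N-:6]/[N+:1](C)=[N:3]/C.CC[C:8]#[CH:7]>>CC[C:8]1=[CH:7][N:3](C)[N:1](C)[N:6]1C(C)=O`, where N3-C7 and N6-C8 are the new bonds. Its product is `CC[C:8]1=[CH:7][N:3](C)[N:1](C)[N:6]1C(C)=O`, a ring of five atoms with the acetyl-bearing N6 next to the ethyl-bearing C8. Path 2 is `CC(=O)[N-:6]/[N+:1](C)=[N:3]/C.CC[C:8]#[CH:7]>>CC[C:8]1=[CH:7][N:6](C(C)=O)[N:1](C)[N:3]1C`, where N3-C8 and N6-C7 are the new bonds. Its product is `CC[C:8]1=[CH:7][N:6](C(C)=O)[N:1](C)[N:3]1C`, again a ring of five atoms, now with the acetyl-bearing N6 next to C7 and the methyl-bearing N3 next to C8. In both products N3-N1 drops to a single bond and C7-C8 drops to a double bond.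

Which pairing should have the lower barrier? From these structures the forecaster reasoned that the acetyl group would pull the charge of N6 into the carbonyl. It thought that N6 would be the larger and less nucleophilic end, and that N3 would be the more nucleophilic one. The forecaster expected that the acetyl and ethyl groups of path 1 would get in each other's way already at the transition state. It reasoned that the methyl and ethyl groups of path 2 would cost little. The forecaster argued that N3 should bond to C8 since the ethyl group would stabilise positive character there. The forecaster expected that path 2 would have the lower barrier, and it judged that the gap would be clear though not dramatic.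

Unless something else is named, an energy here is an electronic energy at ωB97M-V/def2-TZVP on geometries from B3LYP-D3(BJ)/def2-SVP in the gas phase, and a barrier is counted from the separated molecules. The blind forecast that path 2 would have the lower barrier does not hold: the barrier in electronic energy above the separated molecules at ωB97M-V/def2-TZVP//B3LYP-D3(BJ)/def2-SVP in the gas phase on path 2, 13.0 kcal/mol, is higher than that on path 1, 10.9 kcal/mol. On the size of the gap, the blind forecast of 2.0 kcal/mol for the gap by which path 2 would lie below the other, both barriers taken in electronic energy above the separated molecules at ωB97M-V/def2-TZVP//B3LYP-D3(BJ)/def2-SVP in the gas phase, came out 4.1 kcal/mol too large.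

In the calculation, the barrier in electronic energy above the separated molecules at ωB97M-V/def2-TZVP//B3LYP-D3(BJ)/def2-SVP in the gas phase of path 2 lies 2.1 kcal/mol above that of path 1. Path 1 is favoured over path 2, of the paths computed.

What do the two saddle points look like? Bond orders are Wiberg bond orders in the IAO basis, at B3LYP-D3(BJ)/def2-SVP. The transition state is early in both paths. Path 1 shows lengths of 2.07 Å for N3-C7 and 2.31 Å for N6-C8 at the transition state of path 1, and on average the two forming bonds stand at 29% of their change in bond order. On path 2, N3-C8 at the transition state of path 2, 2.17 Å, and N6-C7, 2.16 Å, are about the same, and on average the two forming bonds stand at 30% of their change in bond order at the transition state of path 2. N6-C7 and N3-C8 are about equally far along at the transition state of path 2.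

How do the two paths compare in the progress of their new bonds? The mean share of their change in bond order that the two forming bonds have made at the transition state of path 1, 29%, and that at the transition state of path 2, 30%, are about the same. And how evenly do the two bonds form on each path? The synchronicity at the transition state of path 1, 0.85, is smaller than that at the transition state of path 2, 0.99.

The two rings come next. The reaction energy in electronic energy between the separate, relaxed molecules of the two sides at ωB97M-V/def2-TZVP//B3LYP-D3(BJ)/def2-SVP in the gas phase on path 1, -64.8 kcal/mol, is lower than that on path 2, -62.3 kcal/mol.

A further pair of barriers remains. The barrier in electronic energy above the separated molecules at B3LYP-D3(BJ)/def2-SVP in the gas phase on path 1, 4.3 kcal/mol, is lower than that on path 2, 7.4 kcal/mol.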